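What happens to the bonds in `CO[Si:3]OC.Cc1ccc([SiH3:4])cc1>>CO[SiH:3](OC)[SiH2:4]c1ccc(C)cc1`?

Let us begin with what the drawing tells us. Partner A is `CO[Si:3]OC`, which bears Si3, and partner B is `Cc1ccc([SiH3:4])cc1`, which bears Si4 and H4. Si3 carries two methoxy groups as its only substituents. Si4 carries a benzene ring, with a methyl group para to the silicon, and three hydrogens, one of which is H4.

As drawn, from left to right, this step is an insertion of a silylene into the Si-H bond of a hydrosilane.

Comparing the two sides, two bonds form, Si3-Si4 and Si3-H4, and one breaks, Si4-H4. H4 moves from Si4 to Si3, and the product is `CO[SiH](OC)[SiH2]c1ccc(C)cc1`. That leaves several open questions. How long are these three bonds at the transition state? How far has each one come? Which partner gives electrons? How high is the barrier, and where does the step end?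

Take the geometry to begin with. The optimised saddle point, with a single imaginary frequency of 468i cm-1, has 2.41 Å for Si3-Si4 and 1.83 Å for Si3-H4 and 1.70 Å for Si4-H4 at the transition state. For comparison, the ends of the path have an Si4-H4 distance of 1.49 Å at the reactant end of the path, an Si3-H4 distance of 1.50 Å at the product end of the path and an Si3-Si4 distance of 2.34 Å.

Next comes the progress of each bond. By bond order is meant the Wiberg bond order in the IAO basis, by charge the IAO charge, at B3LYP-D3(BJ)/def2-SVP. Here Si3-Si4 stands at 72% of its change in bond order at the transition state, Si3-H4 stands at 54% of its change in bond order, and Si4-H4 stands at 58% of its change in bond order. Comparing the two new bonds, at the transition state, Si3-Si4 is further along than Si3-H4. Where does that place the saddle point between reactant and product? On average the three forming and breaking bonds stand at 62% of their change in bond order at the transition state, and this is a late transition state. The path runs in one stage.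

Now for the electrons. Among the frontier orbitals, the gap from the HOMO of partner A to the LUMO of partner B at B3LYP-D3(BJ)/def2-SVP, 6.0 eV, is larger than the gap from the HOMO of partner B to the LUMO of partner A at B3LYP-D3(BJ)/def2-SVP, 5.7 eV. As for the charge itself, partner A has given up 0.05 e of charge at the transition state, and partner B has taken up 0.05 e of charge at the transition state.

That brings us to the energy. The setting, unless another is named: free energy (low modes after Grimme, 1 atm), ωB97M-V/def2-TZVP//B3LYP-D3(BJ)/def2-SVP, the gas phase, with a barrier measured from the complex of the two partners. For this step the calculation gives a barrier of 29.0 kcal/mol in free energy (low modes after Grimme, 1 atm) above the complex of the two partners at ωB97M-V/def2-TZVP//B3LYP-D3(BJ)/def2-SVP in the gas phase. The step ends with a -19.2 kcal/mol reaction energy in free energy (low modes after Grimme, 1 atm) between the minima at the two ends of the path at ωB97M-V/def2-TZVP//B3LYP-D3(BJ)/def2-SVP in the gas phase.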